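`C[c:2]1[n:9][n:1][n:8](-c2cccc(-c3ccc(Br)cc3)c2)[n:6]1`

Two bonds have to break, C2-N9 and N8-N1, and no bond has to form between atoms that start out unbonded. The drawing is the one thing that can be checked by eye: `C[c:2]1[n:9][n:1][n:8](-c2cccc(-c3ccc(Br)cc3)c2)[n:6]1>>C[C:2]#[N+:6][N-:8]c1cccc(-c2ccc(Br)cc2)c1.[N:9]#[N:1]`. The step drawn here, read from left to right, is a loss of dinitrogen from a 2,5-disubstituted tetrazole to a nitrile imine.

The tetrazole ring of `C[c:2]1[n:9][n:1][n:8](-c2cccc(-c3ccc(Br)cc3)c2)[n:6]1` has five members. Walk round it by its labels: C2, N9, N1, N8, N6 and back to C2. C2 carries the methyl group. N8 carries a phenyl ring, and that ring bears a bromophenyl ring at its meta position. Both C2-N9 and N8-N1 are ring bonds, and they lie on opposite sides of the pair N9 and N1. Cut them, and the ring comes apart into two fragments. N9 and N1 leave as `N#N`, joined by a triple bond on the right of the arrow. C2, N6 and N8 stay in one chain, `C[C:2]#[N+:6][N-:8]c1cccc(-c2ccc(Br)cc2)c1`, with a triple bond between C2 and N6, a formal plus charge on N6 and a formal minus charge on N8. The drawing changes no bond in the methyl group or in the two outer rings. A drawing of two ends says nothing about the way between them, and that way is what has to be tested.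

For the tests, the bond orders are of Wiberg's kind, in the IAO basis. Energies are given in electronic energy at B3LYP-D3(BJ)/def2-SVP in the gas phase, unless something else is named, and a barrier is counted from the minimum at the reactant end of the path.

How long are C2-N9 and N8-N1 near the reactant end? At 3% of the stretch of the path in which the bonds change the electronic energy at B3LYP-D3(BJ)/def2-SVP in the gas phase is 12.1 kcal/mol above the minimum at the reactant end of the path, with C2-N9 at 1.37 Å (bond order 1.27), N8-N1 at 1.47 Å (1.13).

Where does the transition state lie? The transition state comes at 59% of the stretch of the path in which the bonds change. Judged by how far the bond changes have come at the transition state, 68% on average (under 40% early, over 60% late), the transition state is late; the per cent of the stretch says where it lies on the way, which is another measure.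

And what do C2-N9 and N8-N1 look like at that saddle point? At 59% of the stretch of the path in which the bonds change the electronic energy at B3LYP-D3(BJ)/def2-SVP in the gas phase is 39.0 kcal/mol above the minimum at the reactant end of the path, with C2-N9 at 1.78 Å (bond order 0.54), N8-N1 at 2.19 Å (0.31).

How high is the climb, counted honestly? The calculation finds a barrier in electronic energy above the minimum at the reactant end of the path at B3LYP-D3(BJ)/def2-SVP in the gas phase that comes to 39.0 kcal/mol. Right beside it stands a barrier in electronic energy above the minimum at the reactant end of the path at ωB97M-V/def2-TZVP//B3LYP-D3(BJ)/def2-SVP in the gas phase that comes to 46.5 kcal/mol.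

The path runs in one stage. Inside that single run, do C2-N9 and N8-N1 change together or one after the other? Along the path C2-N9 lags behind N8-N1. At what point is each of the two bonds half changed? N8-N1 is half changed at 31% of the stretch of the path in which the bonds change, and C2-N9 is half changed at 54% of that stretch.

What remains of C2-N9 and N8-N1 beyond the saddle point? At 99% of the stretch of the path in which the bonds change the electronic energy at B3LYP-D3(BJ)/def2-SVP in the gas phase is 26.1 kcal/mol above the minimum at the reactant end of the path, with C2-N9 at 2.44 Å (bond order 0.07), N8-N1 at 2.50 Å (0.07). At 99% of that stretch the path is not yet at its end: the energy there lies 7.9 kcal/mol above the minimum at the product end of the path. The calculation gives a reaction energy of 18.2 kcal/mol in electronic energy between the minima at the two ends of the path at B3LYP-D3(BJ)/def2-SVP in the gas phase.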